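Which bonds have to be made and broken in this step, and how much does its barrier depend on the kind of calculation?

Here is the step as drawn: `CC(=O)/[CH:1]=[N+:6](/C)[O-:8].N#CC[CH:7]=[CH2:2]>>CC(=O)[C@@H:1]1[N:6](C)[O:8][CH2:2][C@@H:7]1CC#N`.

The step drawn here, read from left to right, is a 1,3-dipolar cycloaddition of a nitrone to an alkene.

Take the bonds in turn. Two bonds form: C1-C7, joining the carbon of the nitrone to the inner carbon of the alkene, and O8-C2, joining the nitrone oxygen to the terminal carbon of the alkene. No bond is drawn as breaking outright. Two drawn double bonds are spent instead: C1-N6 drops to a single bond, and C7-C2 drops to a single bond. N6-O8 is drawn as a single bond on both sides of the arrow.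

Now look at what the reacting atoms carry. In the nitrone, C1 bears one hydrogen and an acetyl group. N6 bears a methyl group and the formal positive charge, and O8, bonded only to N6, bears the formal negative charge. The alkene is allyl cyanide: C2 is a methylene end with two hydrogens, and C7 bears one hydrogen and a methylene group that carries the cyano group. The acetyl group and the cyano group take part in none of the drawn bond changes. The transition state is exo, with the acetyl carbonyl group s-trans to the C1-N6 double bond, and at this saddle point the reacting atoms form a ring of five atoms.

The product `CC(=O)[C@H:1]1[C@@H:7](CC#N)[CH2:2][O:8][N:6]1C` is neutral and holds a new five-membered ring, closed by the two new bonds. In it, C1 and C7 are both drawn as stereocentres, and C2 is a methylene group between O8 and C7.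

Geometries from B3LYP-D3(BJ)/def2-SVP; on them electronic energies in the gas phase, barriers from the separated molecules.

This step's barrier is 14.9 kcal/mol at M06-2X/def2-TZVP and 14.3 kcal/mol at ωB97M-V/def2-TZVP: it moves by -0.6 kcal/mol.

The class's own record, 299 steps computed alike: a median move of -0.7 kcal/mol, eight of ten from -1.3 kcal/mol to -0.2 kcal/mol: this step lies inside that span.

A next step of this class computed alike: its barrier at M06-2X/def2-TZVP plus the class's median, give or take 0.6 kcal/mol, is what to expect at ωB97M-V/def2-TZVP: it held in eight of ten or more of these steps.

For this step the sum is 14.2 kcal/mol and the barrier at ωB97M-V/def2-TZVP 14.3 kcal/mol: 0.1 kcal/mol apart, within the allowance.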